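The one bond to be made in `Cc1cc(-c2c(F)c(F)c(F)c(F)c2F)c[n:7][c:2]1[N:5]=[N+:3]=[N-:1]>>Cc1cc(-c2c(F)c(F)c(F)c(F)c2F)c[n:7]2[c:2]1[n:5][n:3][n:1]2` is N7-N1, between the ring nitrogen N7 and the end nitrogen of the azide chain; no bond has to break. As drawn, from left to right, this step is an azide-tetrazole ring closure. The chain N5, N3, N1 hangs on C2, and C2 is bonded directly to N7, so the end of the chain can reach N7 and a ring can close. C2-N5 gains double-bond character. In the product, a five-membered ring of four nitrogen atoms and one carbon shares two atoms, C2 and N7, with the six-membered ring. The methyl group on the carbon beside C2 and the pentafluorophenyl group elsewhere on that ring stay as drawn.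

The saddle point and the minima on both sides were optimised at B3LYP-D3(BJ)/def2-SVP, and every other level is a single point on those geometries. How high does the saddle point stand at the geometry's own level? What do the other levels give on the same structures, and how far apart are the values?

What follows is electronic energy at B3LYP-D3(BJ)/def2-SVP in the gas phase, with each barrier counted from the reactant at its lowest located minimum, wherever nothing else is named. Reaching the saddle point takes a 20.3 kcal/mol barrier above the reactant at its lowest located minimum, in electronic energy at B3LYP-D3(BJ)/def2-SVP in the gas phase. A single point on those structures gives a 22.5 kcal/mol barrier above the reactant at its lowest located minimum, in electronic energy at M06-2X/6-311+G(d,p)//B3LYP-D3(BJ)/def2-SVP in the gas phase. The next single point gives a 20.8 kcal/mol barrier above the reactant at its lowest located minimum, in electronic energy at ωB97X-D/6-311+G(d,p)//B3LYP-D3(BJ)/def2-SVP in the gas phase.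

What separates the two ends of the step? The optimised minima carry a reaction energy of 1.7 kcal/mol between the reactant and the product, each at its lowest located minimum, in electronic energy at B3LYP-D3(BJ)/def2-SVP in the gas phase. The first single point on them gives a reaction energy of -1.8 kcal/mol between the reactant and the product, each at its lowest located minimum, in electronic energy at M06-2X/6-311+G(d,p)//B3LYP-D3(BJ)/def2-SVP in the gas phase. The second gives a reaction energy of -2.9 kcal/mol between the reactant and the product, each at its lowest located minimum, in electronic energy at ωB97X-D/6-311+G(d,p)//B3LYP-D3(BJ)/def2-SVP in the gas phase.

That leaves the barrier shifts against the geometry's own level, taken in the same order. Set against B3LYP-D3(BJ)/def2-SVP, M06-2X/6-311+G(d,p)//B3LYP-D3(BJ)/def2-SVP raises the barrier, counted from the reactant at its lowest located minimum, by 2.2 kcal/mol; both barriers are in electronic energy in the gas phase. Set against B3LYP-D3(BJ)/def2-SVP, ωB97X-D/6-311+G(d,p)//B3LYP-D3(BJ)/def2-SVP moves the barrier, counted from the reactant at its lowest located minimum, by 0.5 kcal/mol: the two values count as about the same; both barriers are in electronic energy in the gas phase.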